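`F[B-:6](F)([CH2:1][CH:4]=[CH2:3])[N+:2](C1CCC1)=[CH2:7]`

Read from the drawing, the reactant is an adduct in which boron and nitrogen are bonded to each other. B6 bears a formal negative charge, two fluorines and an allyl group, attached through its methylene carbon C1. N2 bears a formal positive charge and a cyclobutyl group, whose ring holds four carbons, and it is double-bonded to the methylene carbon C7. The allyl group continues from C1 to C4, and C4 is double-bonded to the terminal methylene carbon C3.

The step as drawn is `F[B-:6](F)([CH2:1][CH:4]=[CH2:3])[N+:2](C1CCC1)=[CH2:7]>>F[B:6](F)[N:2](C1CCC1)[CH2:7][CH2:3][CH:4]=[CH2:1]`. As drawn, from left to right, this step is a transfer of the allyl group from boron to the imine carbon within the adduct of an allylborane with an imine, over a ring of six, giving an aminoborane.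

The two structures fix what must happen to the bonds. C3-C7 forms, joining the terminal carbon of the allyl group to the methylene carbon on nitrogen, and C1-B6 breaks. In the drawn product, C4-C1 rises to a double bond, C3-C4 drops to a single bond, and N2-C7 drops to a single bond. B6 and N2 remain bonded to each other, and neither carries a formal charge any more. C1 is now the terminal methylene carbon of a butenyl chain on N2. At the transition state, the reacting atoms B6, C1, C4, C3, C7 and N2 form a ring of six, in the shape of a boat.

The setting, unless another is named: electronic energy, B3LYP-D3(BJ)/def2-SVP, the gas phase, with a barrier measured from the minimum at the reactant end of the path. Throughout, charges are IAO charges and bond orders are Wiberg bond orders in the IAO basis. The atoms to watch along the path are C3 and C7, on one side, and C1 and B6, on the other. 1% into the stretch of the path in which the bonds change, the electronic energy at B3LYP-D3(BJ)/def2-SVP in the gas phase stands at 4.0 kcal/mol above the minimum at the reactant end of the path; C3-C7 is 2.83 Å long (bond order 0.05), C1-B6 is 1.67 Å long (0.82).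

Where does the transition state lie? The transition state comes at 48% of the stretch of the path in which the bonds change.

How high does it stand? The calculation gives an 11.9 kcal/mol barrier at B3LYP-D3(BJ)/def2-SVP in the gas phase, in electronic energy, above the minimum at the reactant end of the path. Beside it stands a 16.5 kcal/mol barrier at ωB97M-V/def2-TZVP//B3LYP-D3(BJ)/def2-SVP in the gas phase, in electronic energy, above the minimum at the reactant end of the path.

What share of their change in bond order have C3-C7 and C1-B6 made at that saddle point? The two forming and breaking bonds have made 41% of their change in bond order at the transition state, on average: by that measure (under 40% early, over 60% late) it is central; where it lies on the way, in per cent of the stretch, is another measure. The path runs in one stage.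

The same two bonds, C3-C7 and C1-B6, can now be read again towards the other side of the saddle point. 98% into the stretch of the path in which the bonds change, the electronic energy at B3LYP-D3(BJ)/def2-SVP in the gas phase stands at 14.5 kcal/mol below the minimum at the reactant end of the path; C3-C7 is 1.59 Å long (bond order 0.94), C1-B6 is 2.54 Å long (0.06). From the point at 98% of that stretch the energy has 9.4 kcal/mol yet to fall to the minimum at the product end of the path. The step as a whole has a reaction energy of -23.9 kcal/mol at B3LYP-D3(BJ)/def2-SVP in the gas phase, in electronic energy, between the minima at the two ends of the path.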